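In the reaction `COC(=O)[C:1]#[N+:7][N-:3]C.CO[C:8]#[CH:6]>>COC(=O)[c:1]1[n:7][n:3](C)[c:8](OC)[cH:6]1`, an ester group sits on C1 and a methyl group on N3, while a methoxy group sits on C8 and a hydrogen atom on C6. As drawn, from left to right, this step is a 1,3-dipolar cycloaddition of a nitrile imine to an alkyne. The nitrile imine offers an open chain of three reacting atoms: C1, N7 and N3. C1 is joined to N7 by a triple bond and N7 is joined to N3 by a single bond, with a formal positive charge on N7 and a formal negative charge on N3. N7 carries no substituent. The carbonyl carbon of the ester group is bonded directly to C1, and that carbon also bears a methoxy oxygen. The alkyne offers two reacting atoms, C8 and C6, joined by a triple bond. The oxygen atom of its methoxy group is bonded directly to C8. The two ends of the chain meet the two ends of the alkyne. C1-C6 forms as a new carbon-carbon bond, and N3-C8 forms as a new carbon-nitrogen bond. The triple bond C1-N7 drops to a double bond, and the triple bond C6-C8 likewise drops to a double bond. The product contains a five-membered ring with two neighbouring nitrogen atoms, and the formal charges of the chain are gone. In that ring C1 bears the ester group, N3 the methyl group, C8 the methoxy group and C6 its hydrogen atom, so C6 stands between the two carbons that bear oxygen-containing substituents. Electronic energies in the gas phase, barriers from the complex of the two partners; both levels on geometries from B3LYP-D3(BJ)/def2-SVP. Counted from the separated molecules this step's barrier at B3LYP-D3(BJ)/def2-SVP is negative, -0.1 kcal/mol: the two first bind to a complex 7.4 kcal/mol below them, and the saddle point still lies below where they started; so the barriers here count from that complex. The depth of the complex is no sharp number here: in a double-zeta basis close partners borrow each other's basis functions, and that lowers both the complex and the transition state by a few kcal/mol against the separated molecules. The barrier of this step: 7.3 kcal/mol at B3LYP-D3(BJ)/def2-SVP; 8.7 kcal/mol at B3LYP-D3(BJ)/def2-TZVP; the move, +1.4 kcal/mol. Its class, 153 steps computed alike, has a median of +0.8 kcal/mol for that change, with eight of ten from 0.0 kcal/mol to +1.3 kcal/mol: this step lies over the upper end of that span. In eight of ten or more of these steps the class's median, added to the barrier at B3LYP-D3(BJ)/def2-SVP, gave the barrier at B3LYP-D3(BJ)/def2-TZVP to within 0.8 kcal/mol: on a next step of the class computed alike allow for that much. This step's own sum, 8.1 kcal/mol, misses its barrier at B3LYP-D3(BJ)/def2-TZVP by 0.6 kcal/mol: within the allowance; that allowance is the span's longer side: a step can lie beyond the nearer end of the span and within the allowance; taken as it is, the barrier at B3LYP-D3(BJ)/def2-SVP misses that at B3LYP-D3(BJ)/def2-TZVP by 1.4 kcal/mol; this step is one of the 153 steps counted.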